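Which groups sit on or next to the reacting atoms in `C/[CH:2]=[CH:4]/[CH2:5][O:9][C:7]#[N:1]>>C[C@@H:2]([CH:4]=[CH2:5])[N:1]=[C:7]=[O:9]`? In the reactant `C/[CH:2]=[CH:4]/[CH2:5][O:9][C:7]#[N:1]`, C2 carries a methyl group and one hydrogen, and a double bond joins it to C4, which carries one hydrogen. The methyl group and C5 are drawn trans across that double bond. C5 is a methylene carbon between C4 and O9. O9 links this carbon to C7, and C7 is the carbon of a cyano group whose nitrogen is N1. Neither species as drawn holds a ring or a formal charge.

As drawn, from left to right, this step is a [3,3]-sigmatropic rearrangement of an allylic cyanate or thiocyanate to an isocyanate or isothiocyanate.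

Which bonds change between the labelled atoms? N1 and C2 are the two ends of a chain of six reacting atoms, running N1, C7, O9, C5, C4, C2. The new bond is N1-C2, and it closes the gap between those two ends. At the middle of the chain, O9-C5 breaks. C4-C2 drops to a single bond, and C5-C4 rises to a double bond. C7-O9 rises to a double bond as well. N1-C7 is a triple bond in the reactant and a double bond in the product.

What is new in the product `[CH2:5]=[CH:4][C@H:2](C)[N:1]=[C:7]=[O:9]`? C2 is now a stereocentre, drawn as one configuration, with four different groups on it: the methyl group, hydrogen, N1 and C4. C5 is a methylene end, and O9 is the terminal atom of an isocyanate group.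

What do the reacting atoms form at the saddle point? In the calculation, N1, C7, O9, C5, C4 and C2 form a ring of six atoms there.

Counted from the reactant at its lowest located minimum: electronic energies, gas phase, geometries from B3LYP-D3(BJ)/def2-SVP throughout. -2.0 kcal/mol: by so much this step's barrier moves from B3LYP-D3(BJ)/def2-SVP, 13.3 kcal/mol, to B3LYP-D3(BJ)/def2-TZVP, 11.3 kcal/mol. That move has a median of -2.1 kcal/mol in its class (165 steps computed alike) and runs from -2.6 kcal/mol to -0.8 kcal/mol in eight of ten: this step lies inside that span. In eight of ten or more of these steps the class's median, added to the barrier at B3LYP-D3(BJ)/def2-SVP, gave the barrier at B3LYP-D3(BJ)/def2-TZVP to within 1.3 kcal/mol: on a next step of the class computed alike allow for that much. This step's own sum, 11.2 kcal/mol, misses its barrier at B3LYP-D3(BJ)/def2-TZVP by 0.1 kcal/mol: within the allowance; without the median added the miss is 2.0 kcal/mol; this step is one of the 165 steps counted.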